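A: On seeing `FC(CO[C@@](c1c(CCCn2cnc3c2NC=NC[C@H]3O)c2c(cccc2)cc1)([NH2+:6]CCC)[O-:5])(F)F.c1cc[c:10]([nH:2]c1)=[O:8]>>C1[C@@H](O)c2c(n(cn2)CCCc2c3ccccc3ccc2[C@](OCC(F)(F)F)([NH:6]CCC)[OH:5])NC=N1.[OH:8][c:10]1[n:2]cccc1` the forecaster thought of the alkoxide oxygen O5 as a strong base in the gas phase.

B: What does the drawing itself give us?

A: The change drawn is a proton relay via 2-pyridone which converts a zwitterionic tetrahedral adduct into the neutral form.

B: The drawing puts a positive charge on N6 and a negative charge on O5. H2 leaves N2 for O5, and H6 leaves N6 for O8, so two bonds form and two break. In the second product O8-C10 becomes a single bond.

A: Agreed, those are the changes to keep in mind.

B: How did the forecaster get from those charges to a barrier?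

A: The forecaster reasoned that separated charges would be poorly stabilised in the gas phase. It argued that neutralising them should release a great deal of energy. The forecaster assumed that the reactant would have a lengthened N2-H2 bond. The barrier should be mostly the cost of reorganising the bridge between the two molecules.

B: And what did it picture for the two moving hydrogens?

A: The forecaster judged the alkoxide to be the strongest driving force. It reasoned that the ammonium hydrogen would become acidic enough to leave only once O8 gained negative charge. The forecaster pictured H2 largely on O5 at the transition state, with N2-H2 stretched. It expected H6 to be moving toward an increasingly basic O8, with N6-H6 moderately stretched.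

B: Now the calculation. What supplied the numbers, and on what terms?

A: The source of energies and coordinates is OrbMol v2, which is a neural network potential. The zero is the path's first minimum, in gas-phase electronic energy; in that minimum the molecules form one complex.

B: How high is the climb?

A: The calculation gives a barrier of 5.2 kcal/mol. The blind forecast of 3.0 kcal/mol for the barrier was 2.2 kcal/mol too low. The barrier starts from a single arrangement and conformer of the partners, and a lower one is not ruled out.

B: And the products set against the reactants?

A: For the step as a whole we have a reaction energy that comes to -2.7 kcal/mol from one end of the path to the other, where the products lie together as one complex. At this level and from this zero, that is a smaller release of energy than the forecaster expected.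

B: Let us go to the geometry. What about the two bonds that form?

A: H6-O8 at the saddle point, 1.42 Å, is longer than O5-H2, 1.16 Å. In the products we have O5-H2 of length 0.99 Å at the product end of the path and H6-O8 measuring 1.00 Å at the end of the path.

B: How far have these bonds and the others changed at the transition state?

A: Wiberg bond orders are those of GFN2-xTB. The computed structure carries O5-H2 with a bond order of 0.50 in the transition structure and H6-O8 with a bond order of 0.23. For the two bonds that break it carries N6-H6 with a bond order of 0.65 and N2-H2 with a bond order of 0.37.

B: And the carbonyl carbon of the pyridone?

A: There the same structure has O8-C10 with a bond order of 1.36.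

B: Now the lengths of the breaking bonds. What about the one on the nitrogen of the substrate?

A: We have an N6-H6 separation of 1.05 Å at the reactant end of the path, then N6-H6 measuring 1.13 Å at the saddle. The forecast of 1.18 Å for N6-H6 proved 0.05 Å too long.

B: And the one on the ring nitrogen of the pyridone?

A: Here the computation returns N2-H2 of length 1.05 Å at the reactant end of the path, then N2-H2 measuring 1.34 Å in the transition state. The guess of 1.40 Å for N2-H2 came out 0.06 Å too long. The potential stands in for ωB97M-V in def2-TZVPD. To agree with DFT on like steps, the energy of the saddle point was lowered by three tenths of a kcal/mol. Zero-point energy is missing from the electronic energies, while a hydrogen moves in this step.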